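`c1coc([C:3]([CH2:4][O:1][CH:7]=[CH2:9])=[CH2:5])n1>>c1coc([C:3](=[CH2:4])[CH2:5][CH2:9][CH:7]=[O:1])n1`

`OC[C:3]([CH2:4][O:1][CH:7]=[CH2:9])=[CH2:5]>>OC[C:3](=[CH2:4])[CH2:5][CH2:9][CH:7]=[O:1]`

Taken from left to right as drawn, the one reaction is a Claisen-type [3,3]-sigmatropic rearrangement of an allyl vinyl or allyl aryl ether, sulfide or amine and so is the other.

A single group separates the oxazol-2-yl member from the hydroxymethyl member: the substituent on C3. In the oxazol-2-yl member it is a five-membered ring containing one oxygen and one nitrogen, bound to C3 through the ring carbon between those two heteroatoms. In the hydroxymethyl member it is a methylene carbon bearing a hydroxyl group, bound to C3 through that carbon. The left-hand side of each reaction is an allyl vinyl ether, in which O1 bridges the allylic carbon C4 and the vinyl carbon C7. The right-hand side is an aldehyde with C7 as its carbonyl carbon, and C5 and C9 form a two-carbon chain between C3 and C7. The right-hand side has a new bond, C9-C5, and O1-C4 is gone. C7-O1 and C4-C3 rise to double bonds, and C9-C7 and C3-C5 drop to single bonds. On both sides of both reactions the changed group is bound directly to C3, an atom whose bonds to C4 and C5 change.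

The same structures, those optimised at B3LYP-D3(BJ)/def2-SVP, are used at both levels; the four reaction energies are electronic energies, computed for the gas phase; lower means further towards the negative; at 1.0 kcal/mol or less apart, two reaction energies are too close to call; for both members the reaction energy is taken between the reactant and the product, each at its lowest located minimum, right-hand side less left-hand side.

At M06-2X/def2-TZVP the oxazol-2-yl member shows a reaction energy of -15.7 kcal/mol, the hydroxymethyl member one of -16.8 kcal/mol; the difference comes to 1.1 kcal/mol, and the lower value belongs to the hydroxymethyl member.

At ωB97M-V/def2-TZVP, -18.3 kcal/mol is computed as the reaction energy of the oxazol-2-yl member, -19.1 kcal/mol as that of the hydroxymethyl member; neither is named as the lower, since 0.8 kcal/mol is too close to call.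

The difference, the hydroxymethyl member's reaction energy less the oxazol-2-yl member's, is what a formal exchange would cost or give: the hydroxymethyl member's reaction forwards together with the oxazol-2-yl member's backwards.

From M06-2X/def2-TZVP to ωB97M-V/def2-TZVP, -2.6 kcal/mol is the shift of the oxazol-2-yl member's reaction energy and -2.3 kcal/mol that of the hydroxymethyl member's; with its sign, the difference is -1.1 kcal/mol before and -0.8 kcal/mol after the change, 0.3 kcal/mol apart.

Within the class (1,459 counted pairs from 1,490 reactions), signs aside, the median is 2.6 kcal/mol for a reaction energy's shift and 0.3 kcal/mol for a difference's change, and 0.5 kcal/mol bounds the change in eight pairs out of ten; a lower member can be named at M06-2X/def2-TZVP in 1,037 pairs: at ωB97M-V/def2-TZVP the same member is lower in 982, the other in none, and the call is too close in 55; this pair is part of that count.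

For one more pair from the class, no correction is applied: the difference at M06-2X/def2-TZVP is taken over at ωB97M-V/def2-TZVP, and eight times out of ten that misses by 0.5 kcal/mol or less; the ranking is kept in 982 of 1,037 ranked pairs; single reaction energies are shifted at least twice as much, 2.6 kcal/mol against 0.3 kcal/mol in the median; whether either level is right in itself, these counts do not say.

This pair: a change of 0.3 kcal/mol in the difference, within the 0.5 kcal/mol that covers eight pairs in ten; the hydroxymethyl member lies lower at M06-2X/def2-TZVP, while at ωB97M-V/def2-TZVP no lower member can be named.

How often such an estimate holds was counted on some computed cases of the class; for further cases it may hold less often.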